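Note to self on one saddle point at several levels. The bonds to account for in `CO/[CH:3]=[CH:8]\[CH:6]=[CH2:5].FC[CH:9]=[O:2]>>CO[C@H:3]1[CH:8]=[CH:6][CH2:5][C@@H:9](CF)[O:2]1`: C5-C9 forms and C3-O2 forms. Reading the drawing further, C9-O2 drops to a single bond, C5-C6 drops to a single bond, C8-C3 drops to a single bond, and C6-C8 rises to a double bond. C3 carries the methoxy group throughout, C9 carries the fluoromethyl group, and C5 is the methylene end of the diene. The new ring of the product runs C3, C8, C6, C5, C9, O2, closed by the two new bonds.

The step drawn here, read from left to right, is a hetero-Diels-Alder reaction of a diene with a heterodienophile.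

At the saddle point the reacting atoms form a ring of six atoms, and the shape is exo. That saddle point and the minima on both sides were optimised at B3LYP-D3(BJ)/def2-SVP; each other level in these notes is a single point on those structures. Open questions: how high does the saddle point stand above the two separated molecules? How far does that number differ from level to level? And what does the reaction energy come to at each level?

Unless something else is named, barriers are counted from the separated molecules and given in electronic energy, in the gas phase, at B3LYP-D3(BJ)/def2-SVP. For this saddle point the calculation finds a barrier of 12.8 kcal/mol above the separated molecules, in electronic energy at B3LYP-D3(BJ)/def2-SVP in the gas phase. The whole step comes with a reaction energy that comes to -33.9 kcal/mol between the separate, relaxed molecules of the two sides, in electronic energy at B3LYP-D3(BJ)/def2-SVP in the gas phase.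

What do the numbers come to once the dispersion term is left out? Same basis set, no dispersion term: B3LYP/def2-SVP. Here the step has a barrier of 20.9 kcal/mol above the separated molecules, in electronic energy at B3LYP/def2-SVP//B3LYP-D3(BJ)/def2-SVP in the gas phase. The two sides are separated by a reaction energy that comes to -26.7 kcal/mol between the separate, relaxed molecules of the two sides, in electronic energy at B3LYP/def2-SVP//B3LYP-D3(BJ)/def2-SVP in the gas phase. At B3LYP-D3(BJ)/def2-SVP, in electronic energy, the D3(BJ) dispersion term lowers the barrier, counted from the separated molecules, by 8.1 kcal/mol.

Now swap the basis set and still leave the dispersion term out: B3LYP/6-31G(d). The saddle point now comes with a barrier of 20.0 kcal/mol above the separated molecules, in electronic energy at B3LYP/6-31G(d)//B3LYP-D3(BJ)/def2-SVP in the gas phase. For the step as a whole there is a reaction energy that comes to -27.3 kcal/mol between the separate, relaxed molecules of the two sides, in electronic energy at B3LYP/6-31G(d)//B3LYP-D3(BJ)/def2-SVP in the gas phase. In electronic energy in the gas phase, the change from B3LYP-D3(BJ)/def2-SVP to B3LYP/6-31G(d)//B3LYP-D3(BJ)/def2-SVP raises the barrier, counted from the separated molecules, by 7.2 kcal/mol.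

Next name on the list, with the dispersion term back and the basis set of the optimisation: PBE0-D3(BJ)/def2-SVP. What does it give? The same structures yield a barrier of 11.1 kcal/mol above the separated molecules, in electronic energy at PBE0-D3(BJ)/def2-SVP//B3LYP-D3(BJ)/def2-SVP in the gas phase. Beside it stands a reaction energy that comes to -42.0 kcal/mol between the separate, relaxed molecules of the two sides, in electronic energy at PBE0-D3(BJ)/def2-SVP//B3LYP-D3(BJ)/def2-SVP in the gas phase. In electronic energy in the gas phase, the change from B3LYP-D3(BJ)/def2-SVP to PBE0-D3(BJ)/def2-SVP//B3LYP-D3(BJ)/def2-SVP lowers the barrier, counted from the separated molecules, by 1.7 kcal/mol.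

The last one has a name and a basis set of its own. On those structures the step shows a barrier of 20.9 kcal/mol above the separated molecules, in electronic energy at ωB97X-D/def2-TZVP//B3LYP-D3(BJ)/def2-SVP in the gas phase. The two sides come with a reaction energy that comes to -32.1 kcal/mol between the separate, relaxed molecules of the two sides, in electronic energy at ωB97X-D/def2-TZVP//B3LYP-D3(BJ)/def2-SVP in the gas phase. In electronic energy in the gas phase, the change from B3LYP-D3(BJ)/def2-SVP to ωB97X-D/def2-TZVP//B3LYP-D3(BJ)/def2-SVP raises the barrier, counted from the separated molecules, by 8.1 kcal/mol.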